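What a forecaster has in hand before any calculation is the drawing of the step and the list of bonds that change, together with the level and the medium; energies, lengths and bond orders lie outside its view. The reactant, `O=[C:5]1[CH2:6][CH:2]=[C:8](C2CCC2)[CH2:4][O:3]1`, holds a six-membered ring with a cyclobutyl group on one of its alkene carbons. Going round the ring from the carbonyl carbon, the atoms are C5, C6, C2, C8, C4 and O3. C5 carries a carbonyl oxygen in addition to O3, C2 and C8 share the ring's double bond, and C8 bears the cyclobutyl group. C4 and C6 are the two methylene carbons of the ring. The products are carbon dioxide, `O=[C:5]=[O:3]`, and the open diene `[CH2:6]=[CH:2][C:8](=[CH2:4])C1CCC1`, which keeps the cyclobutyl group on C8. Two ring bonds break, C6-C5 and C4-O3. C6-C2 and C8-C4 rise to double bonds, O3-C5 rises to a double bond, and C2-C8 drops to a single bond. The ring atoms C5 and O3 leave as carbon dioxide, and the remaining four ring carbons stay joined as the diene chain.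

The forecaster judged the two breaking bonds to be unequal. The forecaster thought that stretching C4-O3 would give the oxygen carboxylate character and C4 cationic character, which it mistakenly took to be shared with C8, the middle carbon of the allyl unit, rather than with C2 at the far end. On that premise, the cyclobutyl group on C8 was expected to stabilise that positive character by donating electron density. The forecaster inferred that the two bonds would have unequal lengths at the transition state and that both would be stretched on the way to breaking. The forecaster judged the overall electronic energy change to be close to balanced, so it expected a transition state near the middle of the path. The forecaster argued that two ring bonds would have to be largely broken before the new double bonds were complete, and that the alkyl group would lower the barrier only slightly.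

The geometry comes next, beginning with the carbon-carbon bond of the ring. The optimised structures give C6-C5 at 1.52 Å at the reactant end of the path and C6-C5 at 1.78 Å at the transition state. The forecast of 2.22 Å for C6-C5 is 0.44 Å longer than the calculated value. For the ring's carbon-oxygen bond the path runs through C4-O3 at 1.43 Å at the reactant end of the path and C4-O3 at 2.18 Å at the transition state. The forecast of 2.10 Å for C4-O3 is 0.08 Å shorter than the calculated value and counts as a hit.

How far have the bonds come at this point? Bond orders are Wiberg bond orders in the IAO basis and charges are IAO charges, at B3LYP-D3(BJ)/def2-SVP. The two breaking bonds show a C6-C5 bond order of 0.60 at the transition state and a C4-O3 bond order of 0.28. The bonds of the emerging diene carry a C6-C2 bond order of 1.32, a C8-C4 bond order of 1.47 and a C2-C8 bond order of 1.38. Within the carbon dioxide fragment there is an O3-C5 bond order of 1.52. In terms of progress, C6-C5 has covered 38% of the way to its product bond order, and C4-O3 has covered 70% of the way to its product bond order. On average the two breaking bonds stand at 54% of their change in bond order. The blind forecast that the transition state would be central holds: the transition state is central.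

The course of the bond changes can then be traced along the whole path. Along the path the bonds change in one stage. Along the path C6-C5 lags behind C4-O3.

Energies remain. Barriers are counted from the reactant at its lowest located minimum; unless something else is named they are given in electronic energy with zero-point energy, in the gas phase, at ωB97X-D/def2-TZVP//B3LYP-D3(BJ)/def2-SVP. For the step as a whole the calculation arrives at a reaction energy of -2.7 kcal/mol in electronic energy with zero-point energy between the separate, relaxed molecules of the two sides at ωB97X-D/def2-TZVP//B3LYP-D3(BJ)/def2-SVP in the gas phase. The climb comes out as a barrier of 43.5 kcal/mol in electronic energy with zero-point energy above the reactant at its lowest located minimum at ωB97X-D/def2-TZVP//B3LYP-D3(BJ)/def2-SVP in the gas phase. The blind forecast of 37.0 kcal/mol for the barrier in electronic energy with zero-point energy above the reactant at its lowest located minimum at ωB97X-D/def2-TZVP//B3LYP-D3(BJ)/def2-SVP in the gas phase lies 6.5 kcal/mol under the calculated value.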